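`CCC(CC)[S@@H+:5][SiH2-:7]>>CCC(CC)[S:5][SiH3:7]`

`Fc1ccccc1C(c1ccccc1F)[S@@H+:5][SiH2-:7]>>Fc1ccccc1C(c1ccccc1F)[S:5][SiH3:7]`

One class holds both reactions shown: taken from left to right as drawn, either one is a shift of a hydrogen from sulfur to silicon in the Lewis adduct of a silylene with a single thiol molecule, the second half of the insertion into the S-H bond, computed in the gas phase.

The single change between the two structures lies in the two groups on the carbon atom bound to S5: that carbon carries two ethyl groups in the ethyl member and two 2-fluorophenyl groups in the 2-fluorophenyl member. Each six-membered ring of the 2-fluorophenyl member is joined to that carbon through one ring atom, and the fluorine stands on the adjacent ring atom. On the left-hand side of either reaction stands the adduct: S5 carries that carbon, Si7 and H5 and bears a formal positive charge, while Si7 carries S5 and two hydrogen atoms and bears a formal negative charge. On the right-hand side stands a molecule with no formal charges: S5 carries that carbon and Si7, and Si7 carries S5 and three hydrogen atoms, the former H5 among them. The right-hand side has the Si7-H5 bond, which the left-hand side lacks, and the S5-H5 bond is gone. The changed groups stand on none of the atoms S5, Si7 and H5. On each side of each reaction they are attached to the carbon next to S5, separated from S5 by that one carbon and from Si7 by that carbon and S5.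

The level B3LYP-D3(BJ)/def2-SVP and electronic energy are common to the four reaction energies; lower means further towards the negative; at 1.0 kcal/mol or less apart, two reaction energies are too close to call; reactants and products keep their gas-phase structures, and the solvent model is applied to these in a single-point calculation; for both members the reaction energy is taken between the reactant and the product, each at its lowest located minimum, right-hand side less left-hand side. In the gas phase the reaction energy of the ethyl member is -42.8 kcal/mol and that of the 2-fluorophenyl member -42.7 kcal/mol; neither is named as the lower, since 0.1 kcal/mol is too close to call. Taken in a conductor-like polarizable continuum model of acetonitrile, the reaction energy is -38.2 kcal/mol in the ethyl member's case and -39.8 kcal/mol in the 2-fluorophenyl member's; the 2-fluorophenyl member's reaction energy is the lower of the two, by 1.6 kcal/mol. The difference, the 2-fluorophenyl member's reaction energy less the ethyl member's, is itself a reaction energy: that of a formal exchange, the 2-fluorophenyl member's reaction run forwards and the ethyl member's run backwards. As the medium changes, the ethyl member's reaction energy shifts by +4.6 kcal/mol, the 2-fluorophenyl member's by +2.9 kcal/mol; the difference reads +0.1 kcal/mol in the gas phase and -1.6 kcal/mol in the conductor-like model of acetonitrile and so changes by 1.7 kcal/mol. For 123 counted pairs from 117 reactions of the class, 0.5 kcal/mol is the median size of a difference's change, 4.3 kcal/mol that of a reaction energy's shift; in eight pairs out of ten the change is 0.9 kcal/mol or less; a lower member is named in the gas phase in 60 pairs; in the conductor-like model of acetonitrile that member stays lower in 38, gives way in none, and the call is too close in 22; this pair was itself counted for the class. In the case of one more pair from this class, no correction is applied: the difference in the gas phase is taken over in the conductor-like model of acetonitrile, and eight times out of ten that misses by 0.9 kcal/mol or less; the lower member stays the lower in 38 of 60 pairs that can be ranked; one reaction energy alone shifts by 4.3 kcal/mol in the median, at least double the 0.5 kcal/mol of a difference; agreement between the two settings is counted; the accuracy of the continuum model is a separate matter. This pair's own difference changes by 1.7 kcal/mol between the two settings, outside the rule's 0.9 kcal/mol; the call is too close in the gas phase; in the conductor-like model of acetonitrile the lower reaction energy belongs to the 2-fluorophenyl member.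

How often such an estimate holds was counted on some computed cases of the class; for further cases it may hold less often.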